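Start with what you can read off the structures in `COC(=O)C[N:5](C)C.COC(=O)[CH2:4][Br:9]>>COC(=O)C[N+:5](C)(C)[CH2:4]C(=O)OC.[Br-:9]`. What sits on N5? Two methyl groups and a methylene, and that methylene carries an ester group. What sits on C4? Br9, two hydrogens and an ester group, joined directly. Both reacting atoms have an ester group close by: on C4 directly, on N5 one methylene away. As drawn, from left to right, this step is a Menshutkin reaction (an amine with an alkyl halide). Which bonds change? N5-C4 forms and C4-Br9 breaks. The right side shows four carbons on N5 with a formal positive charge, and Br9 stands alone as bromide.

What would a forecaster make of this, with only the structures in hand? The forecaster reasoned that the carbonyl next to C4 should strongly activate that carbon. A primary carbon should offer easy backside access, and bromide should be a good leaving group. The ester group near N5 was thought to lower the nucleophilicity of the amine somewhat. The three substituents on N5 should add a cost of their own. The forecaster concluded that the activation at C4 should outweigh the deactivation at N5, and that the barrier should be lower than for a plain alkyl bromide with a plain trialkylamine. And the energy of the whole step? The forecaster argued that the polar continuum should strongly stabilize both ions. It expected the new carbon-nitrogen bond to be somewhat stronger than the lost carbon-bromine bond. It also reasoned that the ammonium charge would be buried among alkyl groups, and it concluded that the step should be clearly downhill but undramatic.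

So which number is the barrier? One saddle point carries several numbers, each correct for its own kind of energy and its own zero. What follows is electronic energy at ωB97M-V/def2-TZVP on geometries from B3LYP-D3(BJ)/ma-def2-SVP (with p functions on hydrogen) in a conductor-like polarizable continuum model of acetonitrile wherever nothing else is named, with each barrier counted from the separated molecules; the geometries were optimised in that medium too. Begin with the bare electronic energy, where the calculation finds a barrier in electronic energy above the separated molecules at ωB97M-V/def2-TZVP//B3LYP-D3(BJ)/ma-def2-SVP (with p functions on hydrogen) in a conductor-like polarizable continuum model of acetonitrile that comes to 10.4 kcal/mol. On the height of this climb, the blind forecast of 16.0 kcal/mol for the barrier in electronic energy above the separated molecules at ωB97M-V/def2-TZVP//B3LYP-D3(BJ)/ma-def2-SVP (with p functions on hydrogen) in a conductor-like polarizable continuum model of acetonitrile lies 5.6 kcal/mol over the calculated value.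

Now go through the kinds of energy one at a time. Zero-point energy comes next, with a barrier in electronic energy with zero-point energy above the separated molecules at ωB97M-V/def2-TZVP//B3LYP-D3(BJ)/ma-def2-SVP (with p functions on hydrogen) in a conductor-like polarizable continuum model of acetonitrile that comes to 12.1 kcal/mol. Enthalpy gives a barrier in enthalpy above the separated molecules at ωB97M-V/def2-TZVP//B3LYP-D3(BJ)/ma-def2-SVP (with p functions on hydrogen) in a conductor-like polarizable continuum model of acetonitrile that comes to 12.0 kcal/mol. Free energy then brings a barrier in free energy (harmonic, 1 atm) above the separated molecules at ωB97M-V/def2-TZVP//B3LYP-D3(BJ)/ma-def2-SVP (with p functions on hydrogen) in a conductor-like polarizable continuum model of acetonitrile that comes to 25.0 kcal/mol. The treatment of low modes after Grimme lets each vibration's entropy lie between that of a harmonic oscillator and that of a free rotor, closer to the rotor the softer the vibration, while zero-point energy and enthalpy stay harmonic. With that treatment you get a barrier in free energy (low modes after Grimme, 1 atm) above the separated molecules at ωB97M-V/def2-TZVP//B3LYP-D3(BJ)/ma-def2-SVP (with p functions on hydrogen) in a conductor-like polarizable continuum model of acetonitrile that comes to 25.8 kcal/mol. One choice is left, the standard state. The other standard state gives a barrier in free energy (low modes after Grimme, 1 M) above the separated molecules at ωB97M-V/def2-TZVP//B3LYP-D3(BJ)/ma-def2-SVP (with p functions on hydrogen) in a conductor-like polarizable continuum model of acetonitrile that comes to 23.9 kcal/mol. Its harmonic partner stands at a barrier in free energy (harmonic, 1 M) above the separated molecules at ωB97M-V/def2-TZVP//B3LYP-D3(BJ)/ma-def2-SVP (with p functions on hydrogen) in a conductor-like polarizable continuum model of acetonitrile that comes to 23.1 kcal/mol.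

Now ask from where you count. How far apart do the two zeros lie? Counted from the complex of the two partners the barrier in electronic energy at B3LYP-D3(BJ)/ma-def2-SVP (with p functions on hydrogen) in a conductor-like polarizable continuum model of acetonitrile is 6.4 kcal/mol higher than counted from the separated molecules. The depth of the complex is no sharp number here: in a double-zeta basis close partners borrow each other's basis functions, and that lowers both the complex and the transition state by a few kcal/mol against the separated molecules. The second zero offers a barrier in electronic energy above the complex of the two partners at ωB97M-V/def2-TZVP//B3LYP-D3(BJ)/ma-def2-SVP (with p functions on hydrogen) in a conductor-like polarizable continuum model of acetonitrile that comes to 15.2 kcal/mol. Free energy from the same minimum shows a barrier in free energy (low modes after Grimme, 1 M) above the complex of the two partners at ωB97M-V/def2-TZVP//B3LYP-D3(BJ)/ma-def2-SVP (with p functions on hydrogen) in a conductor-like polarizable continuum model of acetonitrile that comes to 16.7 kcal/mol.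

Where does the step lead? The step has a reaction energy of -18.2 kcal/mol in electronic energy between the separate, relaxed molecules of the two sides at ωB97M-V/def2-TZVP//B3LYP-D3(BJ)/ma-def2-SVP (with p functions on hydrogen) in a conductor-like polarizable continuum model of acetonitrile. The blind forecast of -12.0 kcal/mol for the reaction energy in electronic energy between the separate, relaxed molecules of the two sides at ωB97M-V/def2-TZVP//B3LYP-D3(BJ)/ma-def2-SVP (with p functions on hydrogen) in a conductor-like polarizable continuum model of acetonitrile lies 6.2 kcal/mol over the calculated value. The path shows a reaction energy of -19.6 kcal/mol in electronic energy between the minima at the two ends of the path at ωB97M-V/def2-TZVP//B3LYP-D3(BJ)/ma-def2-SVP (with p functions on hydrogen) in a conductor-like polarizable continuum model of acetonitrile. Its ends also show a reaction energy of -20.4 kcal/mol in electronic energy between the minima at the two ends of the path at B3LYP-D3(BJ)/ma-def2-SVP (with p functions on hydrogen) in a conductor-like polarizable continuum model of acetonitrile.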